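Start with what you can read straight off the drawing: `[CH:5]#[N+:4][S-:9].C[C:2](C)=[CH:8]c1ccccc1F>>C[C:2]1(C)[CH:5]=[N:4][S:9][C@@H:8]1c1ccccc1F`. What sits on the reacting atoms? On the left you have a chain of three heavy atoms. C5 carries one hydrogen and is triple-bonded to N4, N4 bears a formal positive charge, and S9 at the other end of the chain bears a formal negative charge. On the right you have an alkene. C2 carries two methyl groups, and C8 carries one hydrogen and an aryl ring, with a fluorine on the ring carbon next to the point of attachment.

Which end meets which? Read the product. C5 is bonded to C2, so the hydrogen-bearing end of the chain has met the carbon with the two methyl groups. S9 is bonded to C8, so sulfur has met the carbon with the aryl ring. Those two bonds form in the same step, and none breaks. What becomes of the multiple bonds? C5-N4 drops to a double bond, and C2-C8 drops to a single bond. The nitrogen-sulfur link stays single as drawn, and the formal charges on N4 and S9 are gone from the product.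

Now count the ring of the drawn product: five atoms, running C2, C5, N4, S9, C8 and back to C2. C2 holds two methyl groups and two ring bonds. C8 holds four different groups, and the product is drawn with one configuration there. How high is the barrier to this ring closure?

Each number in a solvent rests on single points at the gas-phase geometries, in electronic energy at B3LYP-D3(BJ)/def2-SVP, and is set against the gas phase; the barrier is counted from the complex of the two partners; up to 0.5 kcal/mol counts as about the same. For this ring closure, the calculation gives a barrier of 12.9 kcal/mol in the gas phase. C5 and S9 are the two ends of the chain that takes up the alkene. For acetonitrile, the conductor-like model raises the barrier by 0.6 kcal/mol; SMD raises it by 0.6 kcal/mol. The aryl ring and its fluorine carry no changing bond in this step. For toluene, the conductor-like model raises the barrier by 0.3 kcal/mol; SMD raises it by 0.7 kcal/mol: the first counts as about the same as in the gas phase. In the conductor-like model the barrier comes out about the same in acetonitrile and in toluene: 0.3 kcal/mol apart. Charges are IAO charges. The labelled atoms are C5, N4 and S9 of the chain and C2 and C8 of the alkene: at them C5-C2 and S9-C8 form, C5-N4 drops to a double bond and C2-C8 drops to a single bond. At the transition state the labelled atoms bear about as much charge, signs aside, as at the reactant end of the path. Of every 100 steps computed alike whose labelled atoms bear about as much charge, signs aside, at the transition state, acetonitrile in the conductor-like model lowers the barrier in 46, leaves it about the same in 36 and raises it in 18: this step is one of the 18 with the higher barrier; in SMD acetonitrile raises this step's barrier.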